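The question is how high the barrier of the step `COC(=O)[N-:1][N+:3](C)=[CH2:6].C1CC1[CH:2]=[CH2:9]>>COC(=O)[N:1]1[N:3](C)[CH2:6][CH2:9][C@H:2]1C1CC1` comes out and where on its path the transition state lies.

The bonds that have to be made are C6-C9 and N1-C2, so two bonds form. None breaks in full: C6-N3 drops to a single bond, and C9-C2 drops to a single bond. In the first reactant, N1 carries the formal negative charge and the methoxycarbonyl group, while N3 carries the formal positive charge and a methyl group. C6 is the methylene end, doubly bonded to N3. In the alkene, C2 bears the cyclopropyl group and C9 is the methylene end. C6 joins C9 and N1 joins C2, while the two nitrogen atoms stay bonded to each other. The drawn product holds a five-membered ring with two neighbouring nitrogen atoms. Its ring atoms run N1, N3, C6, C9, C2, and the cyclopropyl group stands on C2. As drawn, from left to right, this step is a 1,3-dipolar cycloaddition of an azomethine imine to an alkene.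

What stands open is where the transition state lies, how high the barrier is, how far the forming bonds have changed there, and what reaction energy the step has. The transition state treated here has the endo shape. The path has a single stage.

For the path that comes next, energies are given in electronic energy at B3LYP-D3(BJ)/def2-SVP in the gas phase and a barrier is counted from the complex of the two partners, unless something else is named. For the changes in the bonds, the bond orders are of Wiberg's kind, in the IAO basis. The atoms to look at are the pairs C6, C9 and N1, C2: once 3% of the stretch of the path in which the bonds change lies behind, the electronic energy at B3LYP-D3(BJ)/def2-SVP in the gas phase has come to 5.2 kcal/mol above the complex of the two partners; C6-C9 measures 2.66 Å (bond order 0.08), N1-C2 measures 2.73 Å (0.05).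

Where does the transition state lie? 38% of the stretch of the path in which the bonds change lies before the transition state. How far have the two forming bonds changed at that point? The two forming bonds have made 32% of their change in bond order at the transition state, on average: by that measure (under 40% early, over 60% late) it is early; where it lies on the way, in per cent of the stretch, is another measure.

How high is the barrier? The calculation finds a barrier that comes to 11.7 kcal/mol above the complex of the two partners, in electronic energy at B3LYP-D3(BJ)/def2-SVP in the gas phase. Beside it stands a barrier that comes to 15.0 kcal/mol above the complex of the two partners, in electronic energy at ωB97M-V/def2-TZVP//B3LYP-D3(BJ)/def2-SVP in the gas phase.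

Now C6-C9 and N1-C2 once more: once 77% of the stretch of the path in which the bonds change lies behind, the electronic energy at B3LYP-D3(BJ)/def2-SVP in the gas phase has come to 7.9 kcal/mol below the complex of the two partners; C6-C9 measures 1.61 Å (bond order 0.93), N1-C2 measures 2.00 Å (0.63). From the point at 77% of that stretch the energy has 29.3 kcal/mol yet to fall to the minimum at the product end of the path. The calculation gives a -37.2 kcal/mol reaction energy between the minima at the two ends of the path, in electronic energy at B3LYP-D3(BJ)/def2-SVP in the gas phase.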